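On seeing `c1cnccc1-c1oc([C:9]#[CH:6])nc1-c1ccc(cc1)F.c1(ccc(F)cc1)C[N:3]=[N+:4]=[N-:8]>>[n:8]1[c:9]([cH:6][n:3](Cc2ccc(cc2)F)[n:4]1)-c1oc(-c2ccncc2)c(-c2ccc(F)cc2)n1`, the forecaster reasoned that both new bonds would form in one step and that the two would be imperfectly matched. Read left to right, the step is a cycloaddition of an azide to a terminal alkyne that gives the 1,4-triazole.

In the substrate, C6 is the alkyne carbon that bears the hydrogen, and C9 is the alkyne carbon bonded to the oxazole ring. In the fluorobenzyl azide, N3 is the nitrogen bonded to the benzylic carbon, N4 is the central nitrogen and N8 is the terminal one. The bonds that form are C6-N3 and C9-N8, and they close the triazole ring.

The forecaster judged the benzyl group to be close to a simple alkyl group, and it expected little change from that group. The forecaster pictured the oxazole as an electron-accepting group that would polarise the alkyne. It reasoned that C6 would become the more electrophilic carbon of the triple bond. The forecaster thought this should lower the barrier slightly. It argued that azide cycloadditions would respond only modestly to such substitution.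

The forecaster expected the substituted nitrogen N3 to attack C6, with the azide's highest occupied orbital larger on N3. It expected C6-N3 to be slightly shorter than C9-N8 at the transition state. It also reasoned that the more substituted carbon C9 would form its bond less readily.

For the barrier, the forecaster reasoned from simple azide and alkyne pairs in electronic energy. It thought that the two large aromatic partners would lose part of their contacts with each other at the saddle point. It judged that this loss would offset the activation by the oxazole. It concluded that the barrier would stay near that of the simple pairs.

Now the calculation. OrbMol v2 (a neural network potential) yielded both geometries and energies. The potential imitates ωB97M-V/def2-TZVPD. A small network taught on like steps at the potential's target DFT level corrected geometries and energies alike. The zero is the partners' complex, in gas-phase electronic energy. The two partners must clear a barrier of 27.2 kcal/mol. The blind guess of 22.0 kcal/mol for the barrier was 5.2 kcal/mol too low. For the step as a whole, the computation shows a reaction energy that comes to -69.1 kcal/mol, between the path's two minima. Just one starting arrangement and conformer of the partners was followed.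

Next come the bonds. GFN2-xTB provided both the charges and the Wiberg bond orders. C6-C9, N3-N4 and N4-N8 are all part of the triazole ring in the product. The alkyne unit shows C6-C9 with a bond order of 2.51 at the saddle, and the azide chain shows N3-N4 with a bond order of 1.46 and N4-N8 with a bond order of 2.13.

Now the new bonds. The bond to the terminal carbon comes in with C6-N3 at 2.05 Å at the transition state. The guess of 2.10 Å for C6-N3 turned out 0.05 Å too long. The same structure has C6-N3 with a bond order of 0.30, and the triazole shows C6-N3 measuring 1.34 Å at the end of the path.

At the substituted carbon, the triazole shows C9-N8 of length 1.36 Å at the end of the path. The computed saddle point has C9-N8 with a bond order of 0.24 at the saddle and C9-N8 at 2.23 Å at the saddle point. The guess of 2.22 Å for C9-N8 ended up 0.01 Å too short.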